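The reactant end of the path holds the two partners, `c1ccc(-c2nccnn2)cc1` and `C#CCC(F)F`, and the reaction as drawn is `c1ccc(-[c:5]2nc[cH:8][n:2][n:4]2)cc1.FC(F)C[C:7]#[CH:3]>>FC(F)C[c:7]1[c:5](-c2ccccc2)nc[cH:8][cH:3]1.[N:2]#[N:4]`. The first partner is a six-membered ring with three nitrogen atoms, and it carries a phenyl group. In that ring C5 bears the phenyl group and is bonded to N4, N4 is bonded to N2, and N2 is bonded to C8. The second partner is a terminal alkyne: C3 carries the hydrogen atom, and C7 carries the chain that ends in the two fluorine atoms.

The drawing asks for two new bonds, C5-C7 and C8-C3. It also asks for two broken bonds, C5-N4 and N2-C8. N2 and N4 stay bonded to each other and leave as dinitrogen. C5 and C7 end as neighbours in the new ring, with the phenyl group on C5 and the chain on C7. As drawn, from left to right, this step is a Diels-Alder reaction of a triazine or pyridazine with an alkyne in which dinitrogen leaves in the same kinetic step. From the saddle point the path followed at this level leads down to the aromatic ring and dinitrogen and passes the bicyclic adduct's geometry without stopping at a minimum.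

This leaves questions for the path itself: where does the transition state lie, how high is it, and do the four bonds change together or one after the other? The setting, unless another is named: electronic energy, B3LYP-D3(BJ)/def2-SVP, the gas phase, with a barrier measured from the complex of the two partners. By bond order is meant the Wiberg bond order in the IAO basis, by charge the IAO charge.

Where on the path does the transition state lie? The transition state comes at 14% of the stretch of the path in which the bonds change. The four forming and breaking bonds have made 20% of their change in bond order at the transition state, on average: by that measure (under 40% early, over 60% late) it is early; where it lies on the way, in per cent of the stretch, is another measure. The atoms to look at there are C8 and C3, then C5 and C7, along with the ring bonds C5-N4 and N2-C8. 14% of the way along the stretch of the path in which the bonds change, the electronic energy at B3LYP-D3(BJ)/def2-SVP in the gas phase lies 25.7 kcal/mol above the complex of the two partners; C5-C7 measures 2.36 Å (bond order 0.26), C8-C3 measures 2.01 Å (0.43), C5-N4 measures 1.39 Å (1.21), N2-C8 measures 1.39 Å (1.22).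

How high is this saddle point? The climb comes out as a barrier of 25.7 kcal/mol above the complex of the two partners, in electronic energy at B3LYP-D3(BJ)/def2-SVP in the gas phase. Beside it stands a barrier of 28.7 kcal/mol above the complex of the two partners, in electronic energy at ωB97M-V/def2-TZVP//B3LYP-D3(BJ)/def2-SVP in the gas phase.

Do the four bonds change together, or one after the other? Along the path N2-C8 lags behind C8-C3, and along the path C5-N4 lags behind C5-C7. For the two bonds that break, along the path N2-C8 and C5-N4 change together. At what share of the stretch has each new bond made half of its change? C8-C3 has made half of its change by 22% of the stretch of the path in which the bonds change, and C5-C7 has made half of its change by 31% of that stretch. And each of the bonds that break? N2-C8 has made half of its change by 68% of that stretch, and C5-N4 has made half of its change by 69% of that stretch. The path runs in two stages through a single transition state, with no minimum between them.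

The atoms to watch now are N2 and N4, each bonded to the new ring by one of the two bonds that break: N2 to C8, N4 to C5. 75% of the way along the stretch of the path in which the bonds change, the electronic energy at B3LYP-D3(BJ)/def2-SVP in the gas phase lies 21.2 kcal/mol below the complex of the two partners; C5-C7 measures 1.49 Å (bond order 1.07), C8-C3 measures 1.46 Å (1.14), C5-N4 measures 1.81 Å (0.54), N2-C8 measures 1.82 Å (0.54). At 75% of that stretch the path is not yet at its end: the energy there lies 70.1 kcal/mol above the minimum at the product end of the path. The step as a whole has a -91.3 kcal/mol reaction energy between the minima at the two ends of the path, in electronic energy at B3LYP-D3(BJ)/def2-SVP in the gas phase.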